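Two new bonds have to be made in `[CH:8]#[N+:3][O-:4].O=C1C=CC(=O)[CH:9]=[C:2]1Cl>>O=C1C=CC(=O)[C@H:9]2[CH:8]=[N:3][O:4][C@@:2]12Cl`: C8-C9 and O4-C2. Nothing is drawn as breaking. On the left, C8 is the carbon and O4 the oxygen of `[CH:8]#[N+:3][O-:4]`, with N3 between them. C9 and C2 are the carbons of one ring double bond of `O=C1C=CC(=O)[C:2](Cl)=[CH:9]1`, and C2 carries the chlorine. The second ring double bond and both carbonyl groups stand unchanged on the right. As drawn, C9-C2 drops to a single bond, and C8-N3 goes from a triple bond to a double bond. The step drawn here, read from left to right, is a 1,3-dipolar cycloaddition of a nitrile oxide to an alkene.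

The saddle point and the minima on both sides were optimised at B3LYP-D3(BJ)/def2-SVP, and at that saddle point C8, N3, O4, C2 and C9 form a ring of five atoms. The two other levels, M06-2X/6-311+G(d,p) and ωB97X-D/6-311+G(d,p), are single points on those optimised structures. How high is the barrier at each level? What reaction energy does each level give? And how far do the barriers from the single points stand from the barrier of the optimisation level?

What follows is electronic energy at B3LYP-D3(BJ)/def2-SVP in the gas phase, with each barrier counted from the separated molecules, wherever nothing else is named. The calculation starts from a barrier of 7.3 kcal/mol at B3LYP-D3(BJ)/def2-SVP in the gas phase, in electronic energy, above the separated molecules. The first set of single points gives a barrier of 12.0 kcal/mol at M06-2X/6-311+G(d,p)//B3LYP-D3(BJ)/def2-SVP in the gas phase, in electronic energy, above the separated molecules. From the second set comes a barrier of 12.1 kcal/mol at ωB97X-D/6-311+G(d,p)//B3LYP-D3(BJ)/def2-SVP in the gas phase, in electronic energy, above the separated molecules.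

Now the whole step, from the two reactants to the bicyclic product. The optimisation level yields a reaction energy of -34.3 kcal/mol at B3LYP-D3(BJ)/def2-SVP in the gas phase, in electronic energy, between the separate, relaxed molecules of the two sides. Next stands a reaction energy of -41.4 kcal/mol at M06-2X/6-311+G(d,p)//B3LYP-D3(BJ)/def2-SVP in the gas phase, in electronic energy, between the separate, relaxed molecules of the two sides. The last of the three entries is a reaction energy of -39.4 kcal/mol at ωB97X-D/6-311+G(d,p)//B3LYP-D3(BJ)/def2-SVP in the gas phase, in electronic energy, between the separate, relaxed molecules of the two sides.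

What separates the barriers, level by level? In electronic energy in the gas phase, the change from B3LYP-D3(BJ)/def2-SVP to M06-2X/6-311+G(d,p)//B3LYP-D3(BJ)/def2-SVP raises the barrier, counted from the separated molecules, by 4.7 kcal/mol. For the remaining level, in electronic energy in the gas phase, the change from B3LYP-D3(BJ)/def2-SVP to ωB97X-D/6-311+G(d,p)//B3LYP-D3(BJ)/def2-SVP raises the barrier, counted from the separated molecules, by 4.8 kcal/mol.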